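Start with the groups on the reacting atoms, as drawn in `N#C[C:3]1=[CH:2]CCC1=O` and `N#C[C:7]#[N+:8][O-:4]`. In the ring ketone, C3 carries a cyano group and stands next to the carbonyl carbon. C2, the other end of the ring double bond, carries one hydrogen and is joined to a ring methylene carbon. The ring has five atoms: C3, C2, two methylene carbons and the carbonyl carbon. The small partner also carries a cyano group, on C7. C7 is triple-bonded to N8, which bears the positive charge, and N8 is joined to O4, which bears the negative charge.

The whole change is drawn in `N#C[C:7]#[N+:8][O-:4].N#C[C:3]1=[CH:2]CCC1=O>>N#C[C:7]1=[N:8][O:4][C@:3]2(C#N)C(=O)CC[C@H:2]12`. Two new bonds are made in the same step: C7-C2 forms and O4-C3 forms. The ring double bond C2-C3 drops to a single bond, and C7-N8 drops from a triple to a double bond. At the transition state, the reacting atoms C7, N8, O4, C3 and C2 form a ring of five atoms.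

The product is `N#C[C:7]1=[N:8][O:4][C@:3]2(C#N)C(=O)CC[C@H:2]12`, and it has two five-membered rings that share the C2-C3 bond. The new ring runs C7, N8, O4, C3, C2, and the drawn product has no formal charges. The old ring keeps its ketone and both methylene carbons. The cyano group of the small partner stays on C7, which is now double-bonded to N8 and joined to C2. The cyano group of the ketone stays on C3, which now has four non-hydrogen neighbours: O4, C2, the carbonyl carbon and the cyano carbon. C2 keeps its hydrogen and its ring methylene neighbour, and it stands between C3 and C7.

As drawn, this reaction is a 1,3-dipolar cycloaddition of a nitrile oxide to an alkene; a card of that class is counted over 31 such reactions that we have computed ourselves, each with a path that joins its two ends; all of them pair a nitrile oxide with a cyclic enone, come from parent structures in which the group on the nitrile oxide's carbon and the group on the double-bond carbon beside the carbonyl carbon of the cyclopentenone are varied, and have 13 to 17 non-hydrogen atoms in all. A barrier counts from the separated molecules; all energies are electronic, at ωB97M-V/def2-TZVP//B3LYP-D3(BJ)/def2-SVP in the gas phase. The card's barriers have a median of 11.9 kcal/mol; eight of ten lie between 7.8 kcal/mol and 14.8 kcal/mol. With each member left out in turn, the median of the others misses its barrier by 2.2 kcal/mol on the mean and comes within two kcal/mol for 58% of them. Made without this reaction, the estimate is 11.7 kcal/mol. Computed for this reaction itself, the barrier is 15.7 kcal/mol. That lies over the upper end of the span of the card's middle eight tenths. The estimate is 4.0 kcal/mol too low; this miss is larger than the card's mean error, 2.2 kcal/mol. At the saddle point, C7-C2: between 2.10 Å and 2.29 Å in eight of ten of the card's reactions, 2.20 Å by the card's estimate, 2.10 Å in the calculation; O4-C3: between 2.11 Å and 2.58 Å in eight of ten of the card's reactions, 2.36 Å by the card's estimate, 2.44 Å in the calculation. Judged by how far the bond changes have come, the transition state is early.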